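At the reactant end of the path, every bond still stands as drawn in the two partners: `[BH3-:1][NH3+:5]` and `CC(=O)OCC/[CH:7]=[N:3]/C`. Written as a whole step, that is `[BH3-:1][NH3+:5].CC(=O)OCC/[CH:7]=[N:3]/C>>[BH2:1][NH2:5].CC(=O)OCC[CH2:7][NH:3]C`. The step drawn here, read from left to right, is a transfer of two hydrogens from an amine borane to an imine.

Start with the left side of the scheme. B1 carries H1 and two other hydrogens, and it is bonded to N5, which carries H5 and two other hydrogens. B1 bears a formal minus charge and N5 a formal plus charge. On the same side, C7 carries one hydrogen and is doubly bonded to N3, and N3 bears a methyl group. From C7 a chain of two methylene groups runs to the oxygen of the ester group.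

Now compare the two sides. H1 goes from B1 to C7, and H5 goes from N5 to N3. So H1-C7 forms and H5-N3 forms, B1-H1 breaks and H5-N5 breaks, and C7-N3 drops to a single bond. As drawn on the product side, C7 has become a methylene group and N3 a secondary amine nitrogen carrying H5. B1 stays bonded to N5, each with two hydrogens, and neither atom carries a formal charge.

For what comes next, the level is B3LYP-D3(BJ)/def2-SVP in the gas phase and the energies are given in electronic energy, unless something else is named; a barrier is counted from the complex of the two partners. The bond orders are of Wiberg's kind, in the IAO basis.

Watch H5 between N5 and N3, and H1 between B1 and C7. 6% into the stretch of the path in which the bonds change, the electronic energy at B3LYP-D3(BJ)/def2-SVP in the gas phase stands at 12.4 kcal/mol above the complex of the two partners; H5-N3 is 1.64 Å long (bond order 0.16), H1-C7 is 1.97 Å long (0.07), H5-N5 is 1.06 Å long (0.74), B1-H1 is 1.23 Å long (0.89).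

Where, on the way of H5 from N5 to N3, does the transition state lie? The transition state lies at 37% of the stretch of the path in which the bonds change.

How high is the barrier that H5 and H1 have to cross? The calculation finds a barrier in electronic energy above the complex of the two partners at B3LYP-D3(BJ)/def2-SVP in the gas phase that comes to 18.8 kcal/mol; next to it stands a barrier in electronic energy above the complex of the two partners at ωB97M-V/def2-TZVP//B3LYP-D3(BJ)/def2-SVP in the gas phase that comes to 22.7 kcal/mol.

How far have the changes at H5 and H1 come at the transition state? Judged by how far the bond changes have come at the transition state, 35% on average (under 40% early, over 60% late), the transition state is early; the per cent of the stretch says where it lies on the way, which is another measure. The path has a single stage.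

Further on, watch N5 give up H5 and B1 give up H1. 49% into the stretch of the path in which the bonds change, the electronic energy at B3LYP-D3(BJ)/def2-SVP in the gas phase stands at 12.7 kcal/mol above the complex of the two partners; H5-N3 is 1.09 Å long (bond order 0.68), H1-C7 is 1.42 Å long (0.50), H5-N5 is 1.52 Å long (0.23), B1-H1 is 1.46 Å long (0.43). The point at 49% of that stretch is not the path's end: its energy stands 29.7 kcal/mol above the minimum at the product end of the path. The step as a whole has a reaction energy in electronic energy between the minima at the two ends of the path at B3LYP-D3(BJ)/def2-SVP in the gas phase that comes to -17.0 kcal/mol.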